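`Br[c:5]1[cH:1][cH:9]o[cH:7]1.CC/[CH:8]=[CH:4]/[N+](=O)[O-]`

Let us draw the ring in which the bonds change: C9, C1, C5, C7, C8 and C4, six atoms at the transition state, which the calculation has as exo. Four of them come from the bromofuran `Br[c:5]1[cH:1][cH:9]o[cH:7]1`, where the bromine stands on C5 and the ring oxygen links C9 and C7. The other two come from the nitroalkene `CC/[CH:8]=[CH:4]/[N+](=O)[O-]`, where C4 carries the nitro group and C8 the ethyl group. C9-C4 forms and C7-C8 forms. C9-C1 drops to a single bond, C5-C7 drops to a single bond, and C4-C8 drops to a single bond. C1-C5 rises to a double bond. What we get is the oxygen-bridged bicycle `CC[C@H:8]1[C@@H:7]2O[C@@H:9]([CH:1]=[C:5]2Br)[C@@H:4]1[N+](=O)[O-]`.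

Now the question on the board. How high is the barrier of this one saddle point, and how many different numbers can we write for it? We need a convention before we write anything: the level is ωB97M-V/def2-TZVP//B3LYP-D3(BJ)/def2-SVP in the gas phase and the energies are given in electronic energy, unless something else is named; a barrier is counted from the separated molecules.

With that fixed, the calculation gives an 18.7 kcal/mol barrier in electronic energy above the separated molecules at ωB97M-V/def2-TZVP//B3LYP-D3(BJ)/def2-SVP in the gas phase.

We walk through the kinds of energy from there. Zero-point energy is the vibrational energy that a molecule keeps even in its lowest vibrational state. With it included we write a 20.0 kcal/mol barrier in electronic energy with zero-point energy above the separated molecules at ωB97M-V/def2-TZVP//B3LYP-D3(BJ)/def2-SVP in the gas phase. Next on the board comes a 19.4 kcal/mol barrier in enthalpy above the separated molecules at ωB97M-V/def2-TZVP//B3LYP-D3(BJ)/def2-SVP in the gas phase. What does the step to free energy do? Computed on the same frequencies, going from electronic energy to free energy (harmonic, 1 atm) at B3LYP-D3(BJ)/def2-SVP in the gas phase raises the barrier, counted from the separated molecules, by 14.9 kcal/mol. The number itself is a 33.6 kcal/mol barrier in free energy (harmonic, 1 atm) above the separated molecules at ωB97M-V/def2-TZVP//B3LYP-D3(BJ)/def2-SVP in the gas phase. Treating the low modes differently, we find a 34.2 kcal/mol barrier in free energy (low modes after Grimme, 1 atm) above the separated molecules at ωB97M-V/def2-TZVP//B3LYP-D3(BJ)/def2-SVP in the gas phase.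

Let us put the standard state aside for a moment and ask what other levels make of the same geometries. Side by side, the barrier in electronic energy above the separated molecules in the gas phase, always with the saddle point and the minima on both sides as optimised at B3LYP-D3(BJ)/def2-SVP, comes to 15.0 kcal/mol at B3LYP-D3(BJ)/def2-SVP, 14.1 kcal/mol at B3LYP-D3(BJ)/6-31G(d), 18.9 kcal/mol at M06-2X/def2-TZVP, 14.6 kcal/mol at PBE0-D3(BJ)/def2-TZVP and 18.7 kcal/mol at ωB97M-V/def2-TZVP. Against the level of the geometry itself, going from B3LYP-D3(BJ)/def2-SVP to B3LYP-D3(BJ)/6-31G(d)//B3LYP-D3(BJ)/def2-SVP, in electronic energy in the gas phase, moves the barrier, counted from the separated molecules, by 1.0 kcal/mol, which counts as about the same. Likewise, going from B3LYP-D3(BJ)/def2-SVP to PBE0-D3(BJ)/def2-TZVP//B3LYP-D3(BJ)/def2-SVP, in electronic energy in the gas phase, moves the barrier, counted from the separated molecules, by 0.5 kcal/mol, which counts as about the same. For the third functional, going from B3LYP-D3(BJ)/def2-SVP to M06-2X/def2-TZVP//B3LYP-D3(BJ)/def2-SVP, in electronic energy in the gas phase, raises the barrier, counted from the separated molecules, by 3.9 kcal/mol.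

Back to the standard state, the remaining entry of our column. With harmonic modes we have a 31.7 kcal/mol barrier in free energy (harmonic, 1 M) above the separated molecules at ωB97M-V/def2-TZVP//B3LYP-D3(BJ)/def2-SVP in the gas phase. With the other treatment of the low modes, the bottom line of the board is a 32.3 kcal/mol barrier in free energy (low modes after Grimme, 1 M) above the separated molecules at ωB97M-V/def2-TZVP//B3LYP-D3(BJ)/def2-SVP in the gas phase.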